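In `C[C:9](=O)[C:2](=[O:8])[O:1]O`, C9 carries a methyl group and a doubly bonded oxygen, and it is joined to C2. C2 carries the doubly bonded O8 and the oxygen O1. O1 is bonded on to a second oxygen, which bears the hydrogen, so the chain ends in a peroxy group. C2 thus has three neighbours: C9, O8 and O1.

The step as drawn is `C[C:9](=O)[C:2](=[O:8])[O:1]O>>[O+:8]#[C-:2].C[C:9](=O)[O:1]O`. On the right, C2 and O8 stand alone as carbon monoxide, `[C-:2]#[O+:8]`. In `C[C:9](=O)[O:1]O`, C9 has kept its methyl group and its doubly bonded oxygen, and O1 has taken the place of C2. Read from the drawing, C9-O1 forms, C2-C9 breaks and C2-O1 breaks. O8 stays on C2, drawn with a double bond on the left and a triple bond on the right. The methyl group stands on no bond that changes, and neither does the second oxygen on O1.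

What does the drawing leave open? It shows the two ends and none of the route between them, and that route is the next question.

Which bond should move at the start? The forecaster thought of the step as a shift of the peroxy group across C9, C2 and O1. From the structures one would expect O1 to lean toward the electrophilic ketone carbon C9. The forecaster reasoned that a bridged arrangement would build up while C2-O1 was still in place. It expected C9-O1 to change before C2-O1. Only then should C2 lose both its neighbours and leave as carbon monoxide.

What shape should the path have? The forecaster pictured two stages through a single transition state. It judged that the transition state should sit midway between reactant and product.

And what should the climb cost? The forecaster reasoned that breaking a carbon-carbon bond would push the cost up. The forecaster argued that the release of carbon monoxide would lower the price.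

Now to the calculation. Barriers are counted from the minimum at the reactant end of the path; unless something else is named they are given in electronic energy, in the gas phase, at B3LYP-D3(BJ)/def2-SVP. The bond orders are of Wiberg's kind, in the IAO basis. Positions along the path are counted within the stretch in which the bonds change. The bonds to watch there are C9-O1, C2-C9 and C2-O1. In the calculation, at 25% of the stretch of the path in which the bonds change the electronic energy at B3LYP-D3(BJ)/def2-SVP in the gas phase is 17.7 kcal/mol above the minimum at the reactant end of the path, with C9-O1 at 2.40 Å (bond order 0.04), C2-C9 at 1.53 Å (0.89), C2-O1 at 1.41 Å (0.90).

Where along this stretch does the transition state lie? The transition state comes at 71% of the stretch of the path in which the bonds change. The blind forecast that the transition state would be central holds: judged by how far the bond changes have come, the transition state is central.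

How high is that saddle point? The climb comes out as a barrier of 54.8 kcal/mol in electronic energy above the minimum at the reactant end of the path at B3LYP-D3(BJ)/def2-SVP in the gas phase. Beside it stands a barrier of 54.2 kcal/mol in electronic energy above the minimum at the reactant end of the path at ωB97M-V/def2-TZVP//B3LYP-D3(BJ)/def2-SVP in the gas phase. On the height, the blind forecast of 33.0 kcal/mol for the barrier in electronic energy above the minimum at the reactant end of the path at B3LYP-D3(BJ)/def2-SVP in the gas phase lies 21.8 kcal/mol under the calculated value.

Do the bonds change together or one after the other? Along the path C2-O1 changes before C2-C9. For these two bonds, C2-O1 is half changed at 60% of the stretch of the path in which the bonds change, and C2-C9 is half changed at 82% of that stretch. On the sequence of the new bond and its neighbour, the blind forecast that C9-O1 would change before C2-O1 along the path has the numbers leaning against it: the bond orders put C2-O1 ahead, though the lead is not wide enough on every measure for a firm call.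

And the shape of the path? The forecast that the path would run in two stages holds: the path runs in two stages through a single transition state, with no minimum between them.

The place left to look at is a point past the transition state, where the same three bonds can be read again. At 75% of the stretch of the path in which the bonds change the electronic energy at B3LYP-D3(BJ)/def2-SVP in the gas phase is 53.3 kcal/mol above the minimum at the reactant end of the path, with C9-O1 at 1.72 Å (bond order 0.50), C2-C9 at 1.67 Å (0.65), C2-O1 at 2.06 Å (0.25). At 75% of that stretch the path is not yet at its end: the energy there lies 47.7 kcal/mol above the minimum at the product end of the path. The calculation gives a reaction energy in electronic energy between the minima at the two ends of the path at B3LYP-D3(BJ)/def2-SVP in the gas phase that comes to 5.6 kcal/mol.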